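Let us start with the bonds, class. In `C[C:7]1(N)[O:3][CH2:1][O:6]1` two ring bonds have to go: C7-O6 breaks, and C1-O3 breaks. The two ring bonds that stay, C7-O3 and C1-O6, end up as the double bonds of the products: C7-O3 rises to a double bond in `C[C:7](N)=[O:3]`, and C1-O6 rises to a double bond in `[O:6]=[CH2:1]`.

Look at what you have in front of you. The ring holds four atoms: C7, O3, C1 and O6. C7 carries a methyl group and an amino group besides its two oxygens. C1 is a methylene carbon between the same two oxygens. Each oxygen is bonded to both carbons, and each one keeps a single carbon when the ring comes apart. O3 goes with C7, O6 goes with C1. The reacting atoms at the transition state are the four ring atoms themselves.

What is open? You can write down three questions. How high is the climb to the transition state? Where along the path does the transition state lie? And how far has each of the two breaking bonds come when the molecule gets there?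

You need two conventions in your notes for what comes now. On the bookkeeping of bonds, charges are IAO charges and bond orders are Wiberg bond orders in the IAO basis. On the energies, energies are given in electronic energy at B3LYP-D3(BJ)/def2-SVP in the gas phase, unless something else is named, and a barrier is counted from the minimum at the reactant end of the path.

Now walk along the path from the ring toward the two fragments. Where do you stop for a look? At the top, of course, with your eye on the two breaking bonds, their lengths and their bond orders. The calculation finds that 47% into the stretch of the path in which the bonds change, the electronic energy at B3LYP-D3(BJ)/def2-SVP in the gas phase stands at 21.2 kcal/mol above the minimum at the reactant end of the path; C7-O6 is 2.06 Å long (bond order 0.23), C1-O3 is 1.62 Å long (0.63). That is the place of the saddle point, for the calculation has it that the transition state comes at 47% of the stretch of the path in which the bonds change. How does this place count when you go by the bonds themselves? Here judged by how far the bond changes have come, the transition state is central. And which of the two breaking bonds has come further? In the calculation C7-O6 is further along than C1-O3 at the transition state.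

How high is the top, then? For the climb the calculation gives a barrier of 21.2 kcal/mol in electronic energy above the minimum at the reactant end of the path at B3LYP-D3(BJ)/def2-SVP in the gas phase. Does a second method on the same geometry tell you something else? It gives a barrier of 23.1 kcal/mol in electronic energy above the minimum at the reactant end of the path at ωB97M-V/def2-TZVP//B3LYP-D3(BJ)/def2-SVP in the gas phase.

You may also ask whether the molecule rests anywhere on the way, in some ring-opened form with a single bond gone. On that the calculation is plain: the path runs in one stage.

What is left to look at? The product end. Keep your eye on the same two distances and on what remains of the two bond orders, and note where the energy stands against the ring you started from. Near the end of the path the calculation shows that 98% into the stretch of the path in which the bonds change, the electronic energy at B3LYP-D3(BJ)/def2-SVP in the gas phase stands at -4.6 kcal/mol above the minimum at the reactant end of the path; C7-O6 is 2.46 Å long (bond order 0.01), C1-O3 is 2.09 Å long (0.13).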